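Start at the reactant end, with the two molecules as drawn and nothing taken on trust: `c1ccc([C:4]#[N+:1][S-:2])cc1.O=C[CH:5]=[CH2:7]>>O=C[C@@H:5]1[S:2][N:1]=[C:4](c2ccccc2)[CH2:7]1`.

The step drawn here, read from left to right, is a 1,3-dipolar cycloaddition of a nitrile sulfide to an alkene.

Read the left side atom by atom. In the left-hand molecule a phenyl ring sits on C4, C4 is tied to N1 by a triple bond, and N1 is tied to the terminal S2. N1 carries a formal plus charge and S2 a formal minus charge. The other molecule is a chain of three carbons: a carbonyl group sits on C5, and the double bond C7-C5 ends in the methylene carbon C7.

Now the right side. The molecule there holds a five-membered ring. Its members, taken round, are S2, N1, C4, C7 and C5. Two bonds form, C4-C7 and S2-C5. C7-C5 drops to a single bond. C4-N1, drawn triple on the left, is drawn double on the right. N1 stays joined to S2, the phenyl ring stays on C4, and the carbonyl group stays on C5. The formal charges on N1 and S2 are gone from the drawing on the right.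

A drawing carries structures alone, and a sceptic wants numbers for the rest. The setting, unless another is named: electronic energy, B3LYP-D3(BJ)/def2-SVP, the gas phase, with a barrier measured from the complex of the two partners. By bond order is meant the Wiberg bond order in the IAO basis, by charge the IAO charge.

Take C4 and C7, and then S2 and C5: what separates each pair, and at what energy? 25% of the way along the stretch of the path in which the bonds change, the electronic energy at B3LYP-D3(BJ)/def2-SVP in the gas phase lies 9.7 kcal/mol above the complex of the two partners; C4-C7 measures 2.35 Å (bond order 0.20), S2-C5 measures 2.88 Å (0.13).

Where does the transition state lie? The transition state comes at 31% of the stretch of the path in which the bonds change.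

How far have the bond changes come there? Judged by how far the bond changes have come at the transition state, 23% on average (under 40% early, over 60% late), the transition state is early; the per cent of the stretch says where it lies on the way, which is another measure.

How high does that saddle point stand? The calculation gives a 10.0 kcal/mol barrier above the complex of the two partners, in electronic energy at B3LYP-D3(BJ)/def2-SVP in the gas phase. Beside it stands a 12.7 kcal/mol barrier above the complex of the two partners, in electronic energy at ωB97M-V/def2-TZVP//B3LYP-D3(BJ)/def2-SVP in the gas phase.

The shape of the saddle point is s-cis, with the oxygen of the carbonyl group on C5 on the same side of its bond to C5 as the double bond C7-C5. The path runs in one stage.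

Back to C4-C7 and S2-C5: how do their lengths and bond orders stand near the close of the stretch? 99% of the way along the stretch of the path in which the bonds change, the electronic energy at B3LYP-D3(BJ)/def2-SVP in the gas phase lies 28.9 kcal/mol below the complex of the two partners; C4-C7 measures 1.54 Å (bond order 0.98), S2-C5 measures 2.06 Å (0.83). Still, at 99% of that stretch the path is not yet at its end: the energy there lies 4.6 kcal/mol above the minimum at the product end of the path. The calculation puts the step at a -33.5 kcal/mol reaction energy between the minima at the two ends of the path, in electronic energy at B3LYP-D3(BJ)/def2-SVP in the gas phase. B3LYP-D3(BJ)/def2-SVP puts this step's reaction energy too high: on the same geometries ωB97M-V/def2-TZVP gives -43.7 kcal/mol.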